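Let us start with what the drawings give us, the azide `Clc1ccccc1[N:5]=[N+:2]=[N-:8]` and the lactone `O=C1OC[CH:6]=[CH:1]1`. On the azide, N5 carries the ortho-chlorophenyl ring, N2 stands in the middle of the nitrogen chain and N8 is the bare terminal nitrogen. On the lactone, the double bond joins C1 and C6. C1 is bonded directly to the carbonyl carbon of the ester group, and C6 is bonded to the ring methylene that carries the ring oxygen. Each end of the azide can reach either end of the double bond, so we have two ways to draw the product.

We write path 1 as `Clc1ccccc1[N:5]=[N+:2]=[N-:8].O=C1OC[CH:6]=[CH:1]1>>O=C1OC[C@H:6]2[N:8]=[N:2][N:5](c3ccccc3Cl)[C@@H:1]12`. Here N5-C1 forms and N8-C6 forms. We write path 2 as `Clc1ccccc1[N:5]=[N+:2]=[N-:8].O=C1OC[CH:6]=[CH:1]1>>O=C1OC[C@H:6]2[N:5](c3ccccc3Cl)[N:2]=[N:8][C@@H:1]12`. Here N5-C6 forms and N8-C1 forms. In both drawings a new five-membered ring of three nitrogens and two carbons closes onto the lactone, C1-C6 drops to a single bond and N5-N2 drops to a single bond.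

Which of the two should have the lower barrier? The forecaster reasoned that the carbonyl would hold C1 back and leave C6 as the electrophilic end of the double bond. The forecaster thought that the azide would be the electron-rich partner and that its largest filled lobe would sit on N5. It reasoned that N5 should therefore pair with C6 and N8 with C1. The forecaster argued that N5 on the carbon next to the carbonyl would be an electronic mismatch. The forecaster expected that path 2 would have the lower barrier.

Now we turn to the energies: unless something else is named, barriers are counted from the separated molecules and given in electronic energy, in the gas phase, at ωB97M-V/def2-TZVP//B3LYP-D3(BJ)/def2-SVP. The blind forecast that path 2 would have the lower barrier does not hold: the barrier in electronic energy above the separated molecules at ωB97M-V/def2-TZVP//B3LYP-D3(BJ)/def2-SVP in the gas phase on path 2, 16.6 kcal/mol, and that on path 1, 17.4 kcal/mol, are about the same.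

Let us walk to each saddle point in turn and look at the bonds being made. At the saddle point of path 1, N8-C6 at the transition state of path 1, 2.02 Å, is shorter than N5-C1, 2.09 Å. At the saddle point of path 2, N5-C6 at the transition state of path 2, 2.05 Å, is shorter than N8-C1, 2.12 Å.

What do we say of the two barriers as a pair? The barrier in electronic energy above the separated molecules at ωB97M-V/def2-TZVP//B3LYP-D3(BJ)/def2-SVP in the gas phase of path 1 and that of path 2 lie 0.8 kcal/mol apart, which counts as about the same. Path 2 and path 1 lie too close to name a winner.

We can still ask what sets the two transition states apart, one question at a time. We need a measure for how far the forming bonds have come, and by bond order is meant the Wiberg bond order in the IAO basis, at B3LYP-D3(BJ)/def2-SVP. Measured that way, the mean share of their change in bond order that the two forming bonds have made at the transition state of path 2, 39%, and that at the transition state of path 1, 40%, are about the same. Placing each saddle point along its own path, we write down that the transition state of path 1 is central, and that the transition state of path 2 is early.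

How evenly do the two new bonds form within each path? The synchronicity at the transition state of path 2, 0.98, is larger than that at the transition state of path 1, 0.90. N5-C6 and N8-C1 are about equally far along at the transition state of path 2.

At the other end of each path stand the two fused products, and the reaction energy in electronic energy between the separate, relaxed molecules of the two sides at ωB97M-V/def2-TZVP//B3LYP-D3(BJ)/def2-SVP in the gas phase on path 1, -27.6 kcal/mol, is lower than that on path 2, -26.1 kcal/mol. To finish, we set the geometry's own level beside all this, and the barrier in electronic energy above the separated molecules at B3LYP-D3(BJ)/def2-SVP in the gas phase on path 2, 11.9 kcal/mol, and that on path 1, 11.3 kcal/mol, are about the same.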